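What happens to the bonds in `N=[C:9]=[CH2:8].[H]/N=C(/C)[CH2:1][CH3:3]>>[H]/N=[CH:9]/[CH3:8].[H]/N=C(/C)[CH:1]=[CH2:3]`, how far apart do its barriers lie in two kinds of calculation, and what do I allow for on a next step of its class?

The bonds to be made in this step are C8-H3 and C9-H1, and the bonds to be broken are C3-H3 and C1-H1. Alongside them, C1-C3 rises to a double bond and C8-C9 drops to a single bond. By its class are meant the steps of two public data sets, computed anew, that share its pattern of bonds formed, broken and changed in order between the same elements.

Now take the two molecules in turn. One of them, `[CH2:8]=[C:9]=N`, is a ketenimine: a chain of nitrogen, C9 and C8 with a double bond on each side of C9. Its nitrogen bears one hydrogen, C9 bears none, and C8 is a methylene end. The other, `[H]/N=C(/C)[CH2:1][CH3:3]`, is an imine whose nitrogen also bears one hydrogen and whose imine carbon bears a methyl group and an ethyl group. The ethyl group is the part that reacts. C1 is its methylene carbon, joined to the imine carbon and bearing H1 and one other hydrogen. C3 is its methyl carbon, bearing H3 and two other hydrogens.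

H1 passes from C1 to C9, and H3 passes from C3 to C8, in the same step. At the saddle point the reacting atoms C1, H1, C9, C8, H3 and C3 form a ring of six atoms.

One product, `[H]/N=[CH:9]/[CH3:8]`, is a new imine in which C9 now bears the former H1 and C8 is a methyl carbon holding the former H3. The other, `[H]/N=C(/C)C=C`, carries a vinyl group where the ethyl group stood.

Counted from the separated molecules: electronic energies, gas phase, geometries from B3LYP-D3(BJ)/def2-SVP throughout. At B3LYP/def2-SVP this step's barrier is 52.4 kcal/mol, at B3LYP-D3(BJ)/def2-SVP 46.9 kcal/mol: a move by -5.5 kcal/mol. The class's own record, 71 steps computed alike: a median move of -5.7 kcal/mol, eight of ten from -6.9 kcal/mol to -4.7 kcal/mol: this step lies inside that span. A next step of this class computed alike: its barrier at B3LYP/def2-SVP plus the class's median, give or take 1.2 kcal/mol, is what to expect at B3LYP-D3(BJ)/def2-SVP: it held in eight of ten or more of these steps. For this step too the sum came within the allowance: 46.7 kcal/mol, 0.2 kcal/mol from its barrier at B3LYP-D3(BJ)/def2-SVP; with nothing added the two barriers lie 5.5 kcal/mol apart; this step is itself among the 71 steps counted.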